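What stands at the reacting atoms of `F[Si:1](F)(F)[CH2:2]/[CH:8]=[CH:5]/Cl`? Si1 carries three fluorine atoms and one carbon, the methylene carbon C2. C2 bears two hydrogens and is bonded to C8. C8 bears one hydrogen and is joined by a double bond to C5, and C5 bears one hydrogen and a chlorine atom. As drawn, C2 and the chlorine lie trans across that double bond. So the silicon stands on one end of a chain of three carbons and the chlorine on the other end.

What does the other side of the arrow hold? In `F[Si:1](F)(F)[C@H:5](Cl)[CH:8]=[CH2:2]` the same three carbons form the chain, and Si1 is now bonded to C5. C5 holds the chlorine, its hydrogen, Si1 and C8, and it is drawn with one configuration. C8 keeps its one hydrogen and is joined by a double bond to C2, and C2 closes the chain as a methylene end with its two hydrogens.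

The step drawn here, read from left to right, is a 1,3-silyl shift of an allylsilane.

Which bonds change? One bond forms and one breaks, both at silicon: Si1-C5 forms and Si1-C2 breaks. In the carbon chain, C2-C8 rises to a double bond. C8-C5 drops to a single bond. That makes four bonds on the list of changes, and each of the three carbons has a part in two of them or more.

What stays as it was? The three fluorine atoms remain on Si1, so the trifluorosilyl group travels as one unit from one end of the chain to the other. The chlorine remains on C5, and every hydrogen remains on its carbon. Both sides of the arrow have the same atoms, so one molecule goes in and one isomer comes out.

What does each end of the chain carry? The carbon that silicon leaves, C2, bears hydrogens alone besides its neighbour C8. The carbon that silicon reaches, C5, bears the chlorine. C8 stands between them with its hydrogen and stays bonded to both.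

The open question is how far the two bonds at Si1 have come at the saddle point of this step, on the path followed down to both ends.

A bond's progress is the share made of its change in Wiberg bond order from end to end of the path; the energies, electronic, in the gas phase, at B3LYP-D3(BJ)/def2-SVP, count from the minimum at the reactant end of the path. 50.8 kcal/mol is the barrier, +4.7 kcal/mol the reaction energy. The saddle point has Si1-C5 at 2.17 Å (bond order 0.35) and Si1-C2 at 2.19 Å (bond order 0.33).

At the saddle point the two forming and breaking bonds have come 52% of their way on the mean; its class, 151 steps computed alike, has a median of 51%, with eight of ten from 49% to 53%: this step lies at the upper edge of that span, within a point of its end. These steps split at their median reaction energy, +4.1 kcal/mol: the less uphill half has its saddle points at a median of 51%, the other half at 52%: within a point of each other: in this class the two halves do not part; this step is of the more uphill half. Beside two other classes computed alike, from the most downhill on, each with its median reaction energy and the median of how far the bonds have come at its saddle points: 286 steps of the kind a [4+2] cycloaddition of an alpha-oxoketene with an alkyne to a 4H-pyran-4-one: -58.4 kcal/mol, 24%; 30 steps of the kind a gas-phase four-centre addition of a single alcohol molecule across the carbonyl group of a ketene: -10.6 kcal/mol, 49%; this step's own class, 151 steps: +4.1 kcal/mol, 51%. Over the steps of this step's class the bond in Si1-C5's place is the further along at the saddle point in 0 of every 100, the one in Si1-C2's place in 98; in 2 the two are level or no call can be made; in this step Si1-C2 is the further along. Eight of ten or more of the steps of this step's class keep within 2 points of its median; allow for as much on a next step of the class.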